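I begin with this step. `[Ni:1](<-[C:2]1N(C(C)C)C=CN1C(C)C)([Cl:6])[CH2:4][CH2:5]c1c(cc(cc1)[N+](=O)[O-])C(NN1Cc2c(cccc2)C1)=O>>[NiH:1]<-1(<-[CH2:4]=[CH:5]1c1ccc(cc1C(=O)NN1Cc2c(C1)cccc2)[N+](=O)[O-])(<-[C:2]1N(C(C)C)C=CN1C(C)C)[Cl:6]`. As the drawing has it, Ni1-H5 forms, and C5-H5 breaks; C5 joins Ni1 as part of the bound alkene. As drawn, the step is a beta-hydride elimination at nickel. In the starting complex Ni1 bears a diisopropyl imidazolylidene carbene and chloride. I see an aryl ring on C5. It carries a nitro group and an amide, and the amide nitrogen bears an isoindoline. The drawing omits it, but at the start H5 and C5 are already held by Ni1, an agostic contact. Both geometries and energies stem from a neural network potential named OrbMol v2. The complex was taken as a singlet throughout.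

The forecaster was given the drawing, the kind of step, the method and a note on the starting form, and no number. The forecaster read the start as a nickel alkyl whose open site was already filled by the agostic C5-H5 bond, and it judged most of the approach of hydrogen to metal already paid for. It thought C4 and the carbene made a poor pair of strong donors across the metal, and that turning the alkyl into a weaker alkene donor eased this. It placed the new hydride across from the weak chloride, the best seat for it, with no rearrangement needed. It weighed the aryl ring next: the nitro group and the amide made H5 less hydridic and slowed its transfer a little, yet the ring conjugated with the forming alkene and made it a good back-bonding acceptor. It allowed that the amide might twist the ring, and it gave the isopropyl groups little weight, as the metal stayed planar. It looked for a small barrier, a step slightly uphill as a carbon-hydrogen bond and an agostic contact were traded for a hydride and a bound alkene, and a late saddle point with Ni1-H5 already near its final length.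

Now I turn to the calculation. I check the hydrogen contact. In the first minimum C5-H5 reads 1.22 Å. In the first minimum Ni1-C5 is 2.08 Å. Ni1-H5 is 1.60 Å in the first minimum, 1.44 Å in the transition structure and 1.43 Å in the second minimum. The forecast of 1.46 Å for Ni1-H5 in the transition structure turned out 0.02 Å too long. The saddle-point length of C5-H5 is left out, as the method fixes it less well. Then I track the carbon frame. C4-C5 goes from 1.48 Å in the first minimum to 1.40 Å at the transition state and to 1.36 Å in the second minimum. In the first minimum Ni1-C4 is 1.89 Å, at the saddle point 2.00 Å. The ligands come next. At the saddle point Ni1-C2 stands at 1.91 Å; it is 1.96 Å in the first minimum and 1.87 Å in the second minimum. Ni1-Cl6 is 2.17 Å in the first minimum, 2.23 Å in the transition structure and 2.27 Å in the second minimum. At the start C4 stands across Ni1 from C2, at the end the former H5 from Cl6, and no rearranged form was calculated.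

Now I take the energy. OrbMol v2 approximates ωB97M-V/def2-TZVPD, and a small network taught at that level on similar steps corrected the electronic energies. Zero-point energy is not part of the electronic energies, while a hydrogen moves in this step. Energies are gas-phase electronic energy, counted from the first minimum. I find a saddle point 3.5 kcal/mol above the start. A single starting conformer lies behind the barrier. The forecast of 5.5 kcal/mol for the barrier came out 2.0 kcal/mol too high. The end lies 1.1 kcal/mol above the start. For end minus start the forecast was 2.0 kcal/mol, 0.9 kcal/mol too high. In one direction, forward or back, the barrier lies near the error of the method. Only this one step of the cycle was calculated.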